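`Fc1cccc(/[CH:8]=[CH:5]/[CH2:3][O:1][C:9]#[N:2])c1`

N2-C8 has to be made and O1-C3 has to be broken in `Fc1cccc(/[CH:8]=[CH:5]/[CH2:3][O:1][C:9]#[N:2])c1>>Fc1cccc([C@@H:8]([N:2]=[C:9]=[O:1])[CH:5]=[CH2:3])c1`. As drawn, from left to right, this step is a [3,3]-sigmatropic rearrangement of an allylic cyanate or thiocyanate to an isocyanate or isothiocyanate.

What is the molecule on the left? It is an allylic cyanate. O1 carries the cyano group, in which C9 is triple-bonded to N2, and on its other side O1 carries the methylene carbon C3. C3 is joined to C5 by a single bond, and C5 is joined to C8 by a trans double bond.

What stands on the reacting atoms beyond these links? C3 bears two hydrogens and C5 bears one. C8 bears one hydrogen and a benzene ring, and that ring carries a fluorine atom meta to the ring carbon attached to C8. C9 bears nothing but O1 and N2. The fluorophenyl group is drawn alike on both sides of the arrow.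

What is the molecule on the right? It is an allylic isocyanate. N2 sits on C8, N2 is double-bonded to C9, and C9 is double-bonded to O1. C5 and C3 now make up a vinyl group with C3 as its methylene end. C8 carries four different groups, namely N2, the fluorophenyl group, the vinyl group and one hydrogen, and it is drawn as a stereocentre of one defined configuration.

Which bonds change besides the one that forms and the one that breaks? C9-O1 rises to a double bond. C3-C5 rises to a double bond. C5-C8 drops to a single bond. N2-C9 is drawn as a triple bond in the reactant and as a double bond in the product.

Which atoms make up the reacting set? They are N2, C9, O1, C3, C5 and C8. At the saddle point these reacting atoms form a ring of six atoms, in the sequence just named.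

Where on the path from the cyanate to the isocyanate does that saddle point lie, and where does it stand among the steps of its class?

Energies are electronic, at B3LYP-D3(BJ)/def2-SVP in the gas phase, counted from the minimum at the reactant end of the path; how far a bond has come means the share made of its change in Wiberg bond order between the path's two ends. 13.4 kcal/mol up to the saddle point, -25.7 kcal/mol from end to end of the path. The saddle point has N2-C8 at 2.50 Å (bond order 0.15) and O1-C3 at 2.10 Å (bond order 0.30). There the two forming and breaking bonds have come 40% of their way on the mean; in its class, 162 steps computed alike, the median is 38% and eight of ten lie between 34% and 41%: this step lies at the upper edge of that span, within a point of its end. These steps split at their median reaction energy, -29.8 kcal/mol: the more downhill half has its saddle points at a median of 36%, the other half at 40%: in this class the bonds have come less far at the saddle points of the more downhill steps; this step is of the less downhill half. Three classes computed alike, in the order of their median reaction energies, each with that median and with the median of how far the bonds have come at its saddle points: 158 steps of the kind a 1,3-dipolar cycloaddition of an azimine to an alkyne: -51.5 kcal/mol, 30%; this step's own class, 162 steps: -29.8 kcal/mol, 38%; 74 steps of the kind a loss of dinitrogen from a 2,5-disubstituted tetrazole to a nitrile imine: +20.4 kcal/mol, 68%. Within 4 points of the median of this step's class: there lie eight of ten or more of its steps, and so much a next step of the class has to allow for; less far the more downhill that next step is.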